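Methoxy on one ketene, methyl and chlorine on the other: `CO[CH:7]=[C:6]=O` meets `C[C:8](Cl)=[C:4]=O` and gives `CO[C@H:7]1[C:6](=O)[C@@:8](C)(Cl)[C:4]1=O`. As drawn, from left to right, this step is a [2+2] cycloaddition of two ketenes to a cyclobutane-1,3-dione.

Start with the methoxy ketene. C7 is its substituted end: it carries the methoxy group through oxygen, plus one hydrogen, and it is double-bonded to C6. C6 is the central ketene carbon, with a double bond to C7 on one side and a double bond to its oxygen on the other. It carries no substituent of its own. Now the second ketene. C8 is the substituted end and has no hydrogen: it holds a methyl group and a chlorine atom, and it is double-bonded to C4. C4 is again a central ketene carbon, bound to its oxygen by a double bond.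

Each molecule brings one carbon-carbon double bond to the reaction, and each of those bonds runs from a substituted end to a central carbon. The pairing is crosswise: C7 of the methoxy ketene joins C4 of its partner, and C8 joins C6. Each new bond links a substituted end to a central carbon. C7-C4 forms and C6-C8 forms. C7-C6 drops to a single bond, and C8-C4 drops to a single bond.

New in the product is a four-membered all-carbon ring, with C7 across from C8 and C6 across from C4. C6 and C4 are now ring carbonyl carbons, C7 is a ring carbon bearing methoxy and hydrogen, and C8 is a ring carbon bearing methyl and chlorine.

Electronic energies in the gas phase, barriers from the separated molecules; both levels on geometries from B3LYP-D3(BJ)/def2-SVP. At B3LYP/def2-SVP this step's barrier is 11.7 kcal/mol, at B3LYP-D3(BJ)/def2-SVP 4.3 kcal/mol: a move by -7.4 kcal/mol. The class's own record, 99 steps computed alike: a median move of -6.1 kcal/mol, eight of ten from -8.0 kcal/mol to -4.8 kcal/mol: this step lies inside that span. In eight of ten or more of these steps the class's median, added to the barrier at B3LYP/def2-SVP, gave the barrier at B3LYP-D3(BJ)/def2-SVP to within 1.9 kcal/mol: on a next step of the class computed alike allow for that much. On this step itself 11.7 kcal/mol with the median added gives 5.6 kcal/mol, 1.3 kcal/mol from the 4.3 kcal/mol at B3LYP-D3(BJ)/def2-SVP: within that allowance; taken as it is, the barrier at B3LYP/def2-SVP misses that at B3LYP-D3(BJ)/def2-SVP by 7.4 kcal/mol; this step is one of the 99 steps counted.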